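Two bonds have to form in `C[C:6]([CH:1]=[CH2:2])=[CH2:9].c1cc(C[CH:3]=[O:4])co1>>C[C:6]1=[CH:1][CH2:2][O:4][C@@H:3](Cc2ccoc2)[CH2:9]1`: C9-C3 and C2-O4. Is that the whole of the change? The drawing says it is not. C3-O4 drops to a single bond. C9-C6 drops to a single bond, and C1-C2 drops to a single bond. C6-C1 rises to a double bond. Walk around the product and the count comes out as a ring of six atoms, C6, C1, C2, O4, C3 and C9, with the methyl group on C6 and, on C3, a methylene group carrying the five-membered oxygen ring.

As drawn, from left to right, this step is a hetero-Diels-Alder reaction of a diene with a heterodienophile.

Before any barrier is believed, one thing has to be known: where do the structures come from? The saddle point and the minima on both sides were optimised at B3LYP-D3(BJ)/def2-SVP, in the gas phase. Every other level here is a single point on those geometries. At the saddle point the reacting atoms form a ring of six atoms, and its shape is exo. How high does that saddle point stand, and how far does the number differ from level to level?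

Unless something else is named, barriers are counted from the separated molecules and given in electronic energy, in the gas phase, at B3LYP-D3(BJ)/def2-SVP. For the level of the geometry, the calculation gives a barrier that comes to 19.3 kcal/mol above the separated molecules, in electronic energy at B3LYP-D3(BJ)/def2-SVP in the gas phase. Can one number be trusted alone? A single point at the next level yields a barrier that comes to 26.4 kcal/mol above the separated molecules, in electronic energy at B3LYP/6-31G(d)//B3LYP-D3(BJ)/def2-SVP in the gas phase. The remaining level brings a barrier that comes to 22.2 kcal/mol above the separated molecules, in electronic energy at ωB97X-D/def2-SVP//B3LYP-D3(BJ)/def2-SVP in the gas phase.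

What about the step as a whole, from the two starting molecules to the ring? The computed energy change begins with a reaction energy that comes to -28.2 kcal/mol between the separate, relaxed molecules of the two sides, in electronic energy at B3LYP-D3(BJ)/def2-SVP in the gas phase. The next single points yield a reaction energy that comes to -22.0 kcal/mol between the separate, relaxed molecules of the two sides, in electronic energy at B3LYP/6-31G(d)//B3LYP-D3(BJ)/def2-SVP in the gas phase. The remaining level brings a reaction energy that comes to -33.9 kcal/mol between the separate, relaxed molecules of the two sides, in electronic energy at ωB97X-D/def2-SVP//B3LYP-D3(BJ)/def2-SVP in the gas phase.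

One question is left for the saddle point: how large is each gap, measured from the level of the geometry? In electronic energy in the gas phase, the change from B3LYP-D3(BJ)/def2-SVP to B3LYP/6-31G(d)//B3LYP-D3(BJ)/def2-SVP raises the barrier, counted from the separated molecules, by 7.1 kcal/mol. For the remaining level, in electronic energy in the gas phase, the change from B3LYP-D3(BJ)/def2-SVP to ωB97X-D/def2-SVP//B3LYP-D3(BJ)/def2-SVP raises the barrier, counted from the separated molecules, by 2.9 kcal/mol.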